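`CC(C)[C:4](=[O:9])[N-:2][N+:5]#[C:6]c1ccccc1`

Start with the bonds: does C6-O9 have to be made here, and does C4-O9 have to be broken? Read the answer off the step as drawn: `CC(C)[C:4](=[O:9])[N-:2][N+:5]#[C:6]c1ccccc1>>CC(C)[c:4]1[o:9][c:6](-c2ccccc2)[n:5][n:2]1`. The step drawn here, read from left to right, is a ring closure of an N-acyl nitrile imine to a 1,3,4-oxadiazole.

You have one molecule on each side, and each is neutral overall. What do you see on the left? An open chain: a carbonyl group with C4 double-bonded to O9, then N2 with a formal minus charge, then N5 with a formal plus charge, triple-bonded to C6. What do you see on the right? A five-membered ring of C4, O9, C6, N5 and N2, with both formal charges gone. The one new bond is C6-O9, and it closes that ring. Is any bond lost altogether? None is. Write the ring with localised double bonds and you can read off each change. C4-O9 drops to a single bond. C6-N5, triple on the left, drops to a double bond. N2-C4 rises to a double bond. What do the carbons of these bonds carry? C6 bears a phenyl ring, and C4 bears an isopropyl group.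

The class is one in which one molecule becomes another; the level is B3LYP-D3(BJ)/def2-SVP in the gas phase, for geometries and harmonic frequencies too; both reaction energies are taken between the reactant and the product, each at its lowest located minimum, the reactant side's energy being taken off the product side's; each species counts as an ideal gas at 1 atm, 298.15 K. This step's reaction energy: -32.5 kcal/mol in electronic energy, -28.5 kcal/mol in free energy; the correction is +4.0 kcal/mol. Of this correction +0.8 kcal/mol is zero-point energy and thermal enthalpy and +3.2 kcal/mol the entropy term. Whatever the class, over 14,077 computed steps in which one molecule becomes another, the largest with 26 non-hydrogen atoms, the median of the corrections is 0.0 kcal/mol and four in five fall between -1.7 kcal/mol and +2.8 kcal/mol; for a step whose class is not counted, that gives: the electronic reaction energy as it stands, margin 2.8 kcal/mol. Set apart as this class, 134 counted steps show a median correction of +3.7 kcal/mol, with +3.3 kcal/mol to +4.4 kcal/mol for four in five; this step lies inside that range. To estimate the reaction energy in free energy of a further step of this class, add 3.7 kcal/mol to its electronic reaction energy and allow 0.7 kcal/mol, as far as that range reaches from the median; the margins told here describe the correction's spread, not the reaction energy's accuracy. On this step the coarser rule adds nothing: -32.5 kcal/mol against -28.5 kcal/mol computed, 4.0 kcal/mol apart, outside the coarser rule's margin of 2.8 kcal/mol. The class's rule, worked likewise: -32.5 kcal/mol plus 3.7 kcal/mol gives -28.8 kcal/mol, 0.3 kcal/mol from the computed -28.5 kcal/mol, inside the class's margin of 0.7 kcal/mol; on this step the class's rule is the closer of the two. With the geometries unchanged, a better level, ωB97M-V/def2-TZVP, gives this step an electronic reaction energy of -41.8 kcal/mol.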